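Notes to self on one fragmentation. The forecaster could see the structures, the bonds that change, the level and the medium, and it saw none of the calculated numbers. The step as drawn is `C=C(C)[N:5](N)[CH2:2][CH2:3]C>>[H]/[C-:2]=[N+:5](\N)C(=C)C.C[CH3:3]`. On the left, N5 carries an amino nitrogen, an alkenyl group and a propyl chain attached through C2. C2 holds H2 and one more hydrogen, and C3 is the next carbon of the chain, with a methyl group on it. On the right stand two molecules: `[H]/[C-:2]=[N+:5](\N)C(=C)C`, where C2 keeps one hydrogen and carries a formal negative charge beside a formally positive N5, and `C[CH3:3]`, which is ethane. C3-H2 forms, C2-H2 breaks and C2-C3 breaks, and C2-N5 rises to a double bond as drawn.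

The forecaster reasoned that a strong carbon-carbon bond and a carbon-hydrogen bond would be traded for one new carbon-hydrogen bond and a high-energy divalent carbon at C2. It argued that a tight arrangement could not align H2 well with both the breaking and the forming bond. From this it expected a strongly uphill step, and it concluded that the transition state should look like the products. C2-C3 should be stretched to near the point where the two fragments would be only weakly bound. The new C3-H2 bond should already be mostly formed. The forecaster judged that donation from the nitrogen into C2 would ease the barrier somewhat, but it thought the step would stay hard. The forecaster concluded with one figure for the barrier and one length each for C2-C3 and C3-H2, and it judged that the transition state would be late.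

Now the energies. The level is ωB97M-V/def2-TZVP//B3LYP-D3(BJ)/def2-SVP in the gas phase and the energies are given in electronic energy, unless something else is named; a barrier is counted from the minimum at the reactant end of the path. The step as a whole comes with a reaction energy of 53.0 kcal/mol in electronic energy between the minima at the two ends of the path at ωB97M-V/def2-TZVP//B3LYP-D3(BJ)/def2-SVP in the gas phase. Then the climb itself: with the saddle point and the minima on both sides kept as optimised at B3LYP-D3(BJ)/def2-SVP, the barrier in electronic energy above the minimum at the reactant end of the path in the gas phase comes to 76.4 kcal/mol at B3LYP-D3(BJ)/def2-SVP, 82.0 kcal/mol at M06-2X/def2-TZVP and 81.9 kcal/mol at ωB97M-V/def2-TZVP. The blind forecast of 88.0 kcal/mol for the barrier in electronic energy above the minimum at the reactant end of the path at ωB97M-V/def2-TZVP//B3LYP-D3(BJ)/def2-SVP in the gas phase lies 6.1 kcal/mol over the calculated value.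

On to the geometry of the saddle point, which has a ring of three atoms, C2, C3 and H2, with C2-N5 outside it. Take the carbon-carbon bond that breaks: the optimised structures have C2-C3 at 1.53 Å at the reactant end of the path and C2-C3 at 2.30 Å at the transition state. The forecast of 2.15 Å for C2-C3 is 0.15 Å shorter than the calculated value and counts as a hit. For the bond being made, the path gives C3-H2 at 1.10 Å at the product end of the path and C3-H2 at 1.45 Å at the transition state. The forecast of 1.45 Å for C3-H2 is exactly the calculated value and counts as a hit. The hydrogen's old bond has C2-H2 at 1.10 Å at the reactant end of the path and C2-H2 at 1.20 Å at the transition state. C2-H2 at the transition state, 1.20 Å, is shorter than C3-H2, 1.45 Å.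

Now bond orders and charges. Bond orders are Wiberg bond orders in the IAO basis and charges are IAO charges, at B3LYP-D3(BJ)/def2-SVP. The saddle point carries a bond order of 0.30 for C3-H2 at the transition state, a bond order of 0.64 for C2-H2 and a bond order of 0.51 for C2-C3. The bond to nitrogen stands at a bond order of 1.28 for C2-N5. The ring atoms carry charges as well: a charge of -0.12 e on C2 at the reactant end of the path beside a charge of -0.29 e on C2 at the transition state. Next stands a charge of -0.24 e on C3 at the reactant end of the path beside a charge of -0.33 e on C3 at the transition state. Then comes a charge of 0.12 e on H2 at the reactant end of the path beside a charge of 0.18 e on H2 at the transition state.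

How far has each bond come? C3-H2 has covered 31% of the way to its product bond order, and C2-H2 has covered 32% of the way to its product bond order. By bond order, C3-H2 falls short of the forecaster's guess that it would already be mostly formed. C2-C3 has covered 49% of the way to its product bond order, and at the transition state, C2-C3 is further along than C3-H2. On average the three forming and breaking bonds stand at 37% of their change in bond order at the transition state, with a synchronicity of 0.85 at the transition state. Along the path the bonds change in one stage. That leaves the position of the saddle point on the path. The blind forecast that the transition state would be late does not hold: the transition state is early.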